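`Br[C:1]#[N+:7][O-:8].CC(C)(C)/[CH:9]=[CH:3]/[N+](=O)[O-]`

Before any number is quoted for this step, it pays to ask what the step does. Two bonds have to be made: C1-C3 forms and O8-C9 forms. None is broken outright. The partners are `Br[C:1]#[N+:7][O-:8]`, whose C1 carries the bromine and whose O8 carries the formal negative charge, and `CC(C)(C)/[CH:9]=[CH:3]/[N+](=O)[O-]`, in which C3 bears the nitro group and C9 the tert-butyl group. C1, N7 and O8 stand in a row, and C3 is joined to C9, so the two new bonds close a ring, giving `CC(C)(C)[C@H:9]1[O:8][N:7]=[C:1](Br)[C@@H:3]1[N+](=O)[O-]`. In the drawn structures C1-N7 drops to a double bond and C3-C9 drops to a single bond. At the transition state the reacting atoms form a ring of five atoms.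

How high is the barrier? That question cannot be answered until one knows what kind of energy is meant, from where it is counted, and by which method. The convention comes before anything else: the level is ωB97M-V/def2-TZVP//B3LYP-D3(BJ)/def2-SVP in the gas phase and the energies are given in electronic energy, unless something else is named; a barrier is counted from the separated molecules. Under this convention the saddle point stands for an 8.8 kcal/mol barrier in electronic energy above the separated molecules at ωB97M-V/def2-TZVP//B3LYP-D3(BJ)/def2-SVP in the gas phase.

Is that the one number for this saddle point? The two molecules can meet in a complex on their way, and that complex is a starting point of its own. Counted from there, the same saddle point has a 15.2 kcal/mol barrier in electronic energy above the complex of the two partners at ωB97M-V/def2-TZVP//B3LYP-D3(BJ)/def2-SVP in the gas phase. How far apart do the two zeros lie at the level of the geometry itself? In that setting, counted from the complex of the two partners the barrier in electronic energy at B3LYP-D3(BJ)/def2-SVP in the gas phase is 8.4 kcal/mol higher than counted from the separated molecules. One caution: in a basis of this size each partner borrows the other's basis functions once the two are close, which lowers the complex and the transition state by a few kcal/mol against the separated molecules (basis-set superposition).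

What does the method do to the number, with every geometry held fixed? Side by side, on the geometries optimised at B3LYP-D3(BJ)/def2-SVP, the saddle point's and those of the minima on both sides, the barrier in electronic energy above the separated molecules in the gas phase comes to 4.0 kcal/mol at B3LYP-D3(BJ)/def2-SVP, 7.3 kcal/mol at M06-2X/6-31G(d), 7.5 kcal/mol at PBE0-D3(BJ)/def2-TZVP, 8.8 kcal/mol at ωB97X-D/def2-SVP and 8.8 kcal/mol at ωB97M-V/def2-TZVP. Seen as steps away from the geometry's own level, going from B3LYP-D3(BJ)/def2-SVP to M06-2X/6-31G(d)//B3LYP-D3(BJ)/def2-SVP, in electronic energy in the gas phase, raises the barrier, counted from the separated molecules, by 3.4 kcal/mol. Likewise, going from B3LYP-D3(BJ)/def2-SVP to PBE0-D3(BJ)/def2-TZVP//B3LYP-D3(BJ)/def2-SVP, in electronic energy in the gas phase, raises the barrier, counted from the separated molecules, by 3.5 kcal/mol. And going from B3LYP-D3(BJ)/def2-SVP to ωB97X-D/def2-SVP//B3LYP-D3(BJ)/def2-SVP, in electronic energy in the gas phase, raises the barrier, counted from the separated molecules, by 4.8 kcal/mol.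

What remains to be asked is the medium. For the one solvent, going from the gas phase to a conductor-like polarizable continuum model of toluene at B3LYP-D3(BJ)/def2-SVP, in electronic energy, raises the barrier, counted from the separated molecules, by 1.2 kcal/mol, while going from the gas phase to the SMD (solvation model based on density) continuum model of toluene at B3LYP-D3(BJ)/def2-SVP, in electronic energy, raises the barrier, counted from the separated molecules, by 1.6 kcal/mol. For the other solvent, going from the gas phase to a conductor-like polarizable continuum model of acetonitrile at B3LYP-D3(BJ)/def2-SVP, in electronic energy, raises the barrier, counted from the separated molecules, by 2.3 kcal/mol, while going from the gas phase to the SMD (solvation model based on density) continuum model of acetonitrile at B3LYP-D3(BJ)/def2-SVP, in electronic energy, raises the barrier, counted from the separated molecules, by 1.6 kcal/mol.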